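`C[B:3](C)[C@@H:1]1[CH:5]=[CH:7][CH:8]=[C:9]1c1ccco1`

The boron atom B3 carries two methyl groups and is bonded to C1 of a cyclopentadiene ring, and C9, the ring carbon next to C1, carries a furyl group, attached through the furan carbon next to the furan oxygen: `C[B:3](C)[C@@H:1]1[CH:5]=[CH:7][CH:8]=[C:9]1c1ccco1>>C[B:3](C)[C@:9]1(c2ccco2)[CH:1]=[CH:5][CH:7]=[CH:8]1`. As drawn, from left to right, this step is a [1,5]-sigmatropic shift of a boryl group around a cyclopentadiene ring.

In the reactant the carbocycle has five atoms, C1, C5, C7, C8 and C9 in ring order, closed by a single bond from C9 back to C1. C1 is the one saturated ring carbon: it bears B3 and one hydrogen, and it has single bonds to its two ring neighbours, C5 and C9. The two ring double bonds are C5-C7 and C8-C9, joined through the single bond C7-C8. C9 is a doubly bonded ring carbon that bears the furyl group and no hydrogen, while C5, C7 and C8 each bear one hydrogen. The furan ring, the two methyl groups on boron and the hydrogen on C1 stand outside the list of changing bonds.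

One bond to boron breaks and one forms: B3-C1 breaks and B3-C9 forms, and the boron passes from C1 to the adjacent ring carbon C9. The ring bonds change in the same step: C9-C8 drops to a single bond, C7-C5 drops to a single bond, C1-C5 rises to a double bond and C8-C7 rises to a double bond. In the product, `C[B:3](C)[C:9]1(c2ccco2)[CH:1]=[CH:5][CH:7]=[CH:8]1`, C9 is the saturated ring carbon, bearing the boron and the furyl group, and C1 is a doubly bonded ring carbon that keeps its hydrogen.

The geometries come from B3LYP-D3(BJ)/def2-SVP; the barriers, electronic energies in the gas phase, count from the reactant at its lowest located minimum. From B3LYP-D3(BJ)/def2-SVP to ωB97M-V/def2-TZVP this step's barrier goes from 11.6 kcal/mol to 8.9 kcal/mol: by -2.7 kcal/mol. Of its class 38 steps are computed alike: for them that move has a median of -1.2 kcal/mol, and eight of ten lie between -2.2 kcal/mol and -0.5 kcal/mol: this step lies under the lower end of that span. For a next step of this class computed alike: add the class's median to the barrier at B3LYP-D3(BJ)/def2-SVP and allow for 1.0 kcal/mol: in eight of ten or more of these steps the sum lay that near the barrier at ωB97M-V/def2-TZVP. For this step the sum did not come within the allowance: 10.4 kcal/mol, 1.5 kcal/mol from its barrier at ωB97M-V/def2-TZVP; with nothing added the two barriers lie 2.7 kcal/mol apart; this step is itself among the 38 steps counted.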